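Two groups sit on the reacting atoms of `COc1ccc([C@@H:5]2[CH:2]=[C:4](C(F)(F)F)[O:8]2)cc1>>COc1ccc(/[CH:5]=[CH:2]/[C:4](C(F)(F)F)=[O:8])cc1`. C5 carries a phenyl ring with a methoxy group para to the point of attachment, along with one hydrogen. It is the one saturated carbon of the ring and a stereocentre as drawn. C4 carries a trifluoromethyl group, whose three fluorines stand on a carbon attached directly to the ring. C2 lies between these two substituted carbons and bears a single hydrogen. O8 carries no group: its two bonds are both ring bonds, one to C4 and one to C5. The starting material is a four-membered ring of one oxygen and three carbons, with one carbon-carbon double bond in the ring. The product contains the same atoms, arranged as an open chain. The ring opens when O8-C5 breaks. C2-C5 rises to a double bond, drawn trans, with the aryl group on one end and the acyl carbon on the other. O8-C4 rises to a double bond, the carbonyl of a ketone, and C4-C2 drops to a single bond. The product is an unsaturated ketone with a trifluoromethyl group on its carbonyl carbon, and C5 is now a flat alkene carbon with no stereocentre left.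

The numbers of 54 reactions of our own computing, each, as drawn, a four-electron ring opening of a 2H-oxete, stand together on a card (a summary in numbers, counted over reactions of one class) of this reaction's class; they all start from a 2H-oxete with a group at position 2, the saturated carbon, a 3-methyl or 4-methyl-2H-oxete with a group at position 2, a 2-methyl-2H-oxete with a group at position 3 or 4, or a 2H-oxete with a trifluoromethyl group at position 4 and a group at position 2; for each the path counted is the one that forms the new stereogenic double bond in the (E) form. All energies here are electronic, at ωB97M-V/def2-TZVP//B3LYP-D3(BJ)/def2-SVP in the gas phase, and a barrier is measured from the minimum at the reactant end of the path. The card's barriers: median 21.2 kcal/mol; eight in ten from 15.2 kcal/mol to 27.5 kcal/mol. The card's test on itself: each member is left out in turn and given the median of the others; the mean absolute error is 3.9 kcal/mol, and 31% of the estimates lie within two kcal/mol. The card's estimate for this reaction, made without it, comes to 21.3 kcal/mol. Calculated, this reaction's barrier is 16.8 kcal/mol. Among the card's barriers this one lies inside the span that holds eight of ten. At 4.5 kcal/mol too high, the estimate's miss is larger than the card's mean error of 3.9 kcal/mol. At the saddle point, O8-C5 measures 1.96 Å to 2.01 Å in eight of ten of the card's reactions, 1.98 Å by the card's estimate and 1.98 Å in the calculation.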